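Given the drawing `[CH:5]#[N+:8][O-:3].O=C1C=CC(=O)[CH:2]=[C:7]1Br>>O=C1C=CC(=O)[C@H:2]2[CH:5]=[N:8][O:3][C@@:7]12Br`, the forecaster thought that the two molecules should be well matched. As drawn, from left to right, this step is a 1,3-dipolar cycloaddition of a nitrile oxide to an alkene. Partner A is `[CH:5]#[N+:8][O-:3]`, which bears O3, C5 and N8, and partner B is `O=C1C=CC(=O)[C:7](Br)=[CH:2]1`, which bears C2 and C7. In partner A, N8 links C5 to O3, and C5 carries one hydrogen. Partner B is a six-membered ring with two carbonyl groups. C2 and C7 each stand next to a carbonyl carbon, C2 bears a hydrogen and C7 bears the bromine. Two bonds must form, C5-C2 and O3-C7, while C2-C7 drops to a single bond and C5-N8 drops from a triple to a double bond. The product holds a new five-membered ring through C2, C5, N8, O3 and C7.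

The forecaster reasoned that the two carbonyl groups and the bromine should make the double bond of partner B strongly electron-poor. It reasoned that C5 should engage the unsubstituted carbon C2 and that O3 should then close onto C7. The forecaster judged the carbon-carbon interaction to be the stronger one, and it expected C5-C2 to be fairly short at the transition state. The forecaster expected O3-C7 to be clearly longer, because the bromine on C7 should stretch that contact and C7 should be turning quaternary. The forecaster reasoned that the step should be strongly exergonic, since two pi bonds would be traded for two sigma bonds and a five-membered ring would form. It expected both new bonds to be long at the transition state and the quinone ring to be scarcely pyramidalised, so the transition state should be early. The forecaster argued that the unencumbered dipole and the activated double bond should keep the electronic barrier down, and it expected the count from the weakly bound complex to add a further free-energy cost.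

The optimised saddle point has a single imaginary frequency of 456i cm-1. Its carbon-carbon contact comes out as a C5-C2 distance of 2.08 Å at the transition state. The forecast of 2.20 Å for C5-C2 proved 0.12 Å too long, which counts as a hit. For the carbon-oxygen contact the calculation has an O3-C7 distance of 2.43 Å; the forecast of 2.50 Å for O3-C7 proved 0.07 Å too long, which counts as a hit. In the product these contacts have become a C5-C2 distance of 1.51 Å at the product end of the path and an O3-C7 distance of 1.41 Å.

How far have the two new bonds come by the saddle point? Charges are IAO charges and bond orders are Wiberg bond orders in the IAO basis, at B3LYP-D3(BJ)/def2-SVP. The optimised structure shows a C5-C2 bond order of 0.35 at the transition state and an O3-C7 bond order of 0.18. Neighbouring bonds in the same structure show a C5-N8 bond order of 2.11, a C2-C7 bond order of 1.48 and an N8-O3 bond order of 1.45. C5-C2 stands at 36% of its change in bond order, and O3-C7 stands at 18% of its change in bond order. The two forming bonds have made 27% of their change in bond order on average. The blind forecast that the transition state would be early holds: this is an early transition state. Along the path O3-C7 lags behind C5-C2, and of the stretching of the two forming bonds in the imaginary mode, C5-C2 makes up 84%. Along the path the bonds change in one stage.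

The frontier orbitals and the flow of charge come next. The gap from the HOMO of partner B to the LUMO of partner A at B3LYP-D3(BJ)/def2-SVP, 8.1 eV, is larger than the gap from the HOMO of partner A to the LUMO of partner B at B3LYP-D3(BJ)/def2-SVP, 3.6 eV. Partner A has given up 0.05 e of charge at the transition state, and partner B has taken up 0.05 e of charge at the transition state.

For the energies, the setting, unless another is named: free energy (low modes after Grimme, 1 M), ωB97M-V/def2-TZVP//B3LYP-D3(BJ)/def2-SVP, the gas phase, with a barrier measured from the complex of the two partners. The step as a whole carries a -31.3 kcal/mol reaction energy at ωB97M-V/def2-TZVP//B3LYP-D3(BJ)/def2-SVP in the gas phase, in free energy (low modes after Grimme, 1 M), between the minima at the two ends of the path. Taken apart at the saddle point, the climb splits into distortion and interaction. The electronic distortion energy of partner B at B3LYP-D3(BJ)/def2-SVP in the gas phase, 5.3 kcal/mol, is smaller than that of partner A, 18.1 kcal/mol. The 18.1 kcal/mol of electronic energy to distort partner A, the 5.3 kcal/mol of electronic energy to distort partner B and the electronic interaction energy of -16.2 kcal/mol between them add up to the barrier of 7.2 kcal/mol in electronic energy above the separated molecules at B3LYP-D3(BJ)/def2-SVP in the gas phase. The climb from the complex comes to an 18.9 kcal/mol barrier at ωB97M-V/def2-TZVP//B3LYP-D3(BJ)/def2-SVP in the gas phase, in free energy (low modes after Grimme, 1 M), above the complex of the two partners. The blind forecast of 13.0 kcal/mol for the barrier in free energy (low modes after Grimme, 1 M) above the complex of the two partners at ωB97M-V/def2-TZVP//B3LYP-D3(BJ)/def2-SVP in the gas phase proved 5.9 kcal/mol too low.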